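Start with me at the reactant end of the path, with the two molecules as they are drawn, and read the reaction from left to right: `C[N-:8][N+:1]#[C:5]c1ccccc1.C[C:2]#[CH:3]>>C[n:8]1[n:1][c:5](-c2ccccc2)[cH:3][c:2]1C`. The step drawn here, read from left to right, is a 1,3-dipolar cycloaddition of a nitrile imine to an alkyne.

Take the molecule `C[N-:8][N+:1]#[C:5]c1ccccc1` on its own. You see a chain of three heavy atoms, N8, N1 and C5. N8 carries a methyl group and the formal negative charge. N1, in the middle, carries the formal positive charge, and C5 carries the phenyl ring. Look at the links: a single bond joins N8 to N1, and a triple bond joins N1 to C5. Now the second molecule, `C[C:2]#[CH:3]`. Here C2 carries a methyl group, C3 carries a hydrogen, and a triple bond joins the two.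

Turn to the right-hand side, `C[n:8]1[n:1][c:5](-c2ccccc2)[cH:3][c:2]1C`. You will find a ring of five atoms, running N8, N1, C5, C3, C2 and back to N8. The two nitrogens are neighbours in it. The methyl groups are still on N8 and C2, the phenyl ring is still on C5, and the hydrogen is still on C3. Put the two sides next to each other and you can read off that two bonds form: C5-C3 and N8-C2. Neither of them exists on the left. C5-N1, C3-C2 and N1-N8 are already there on the left, and each of them stands in the ring on the right.

That is what the drawings tell you. For what lies between them, you need the terms of the calculation. Here the level is B3LYP-D3(BJ)/def2-SVP in the gas phase, energies are told in electronic energy and a barrier is measured from the complex of the two partners, save where something else is named. Bond orders are Wiberg bond orders in the IAO basis and charges are IAO charges.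

Where on the path does the transition state lie? The transition state comes at 19% of the stretch of the path in which the bonds change. How high does it stand? The calculation gives an 11.7 kcal/mol barrier at B3LYP-D3(BJ)/def2-SVP in the gas phase, in electronic energy, above the complex of the two partners. Beside it stands a 13.5 kcal/mol barrier at ωB97M-V/def2-TZVP//B3LYP-D3(BJ)/def2-SVP in the gas phase, in electronic energy, above the complex of the two partners. And how far have the two forming bonds changed at that place? At the transition state the two forming bonds stand, on average, at 15% of their change in bond order; under 40% counts as early and over 60% as late, so it is early; the per cent of the stretch measures something else, the place on the way. The path runs in one stage.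

What do you find at C5-C3 and N8-C2 on the far side of the saddle point? The point at 51% of the stretch of the path in which the bonds change has an electronic energy at B3LYP-D3(BJ)/def2-SVP in the gas phase of 9.2 kcal/mol below the complex of the two partners, with 1.85 Å for C5-C3 (bond order 0.77), 2.15 Å for N8-C2 (0.56).

Stay with C5-C3 and N8-C2. Next, the point at 98% of that stretch has an energy of -89.2 kcal/mol, with 1.47 Å for C5-C3 (bond order 1.23), 1.45 Å for N8-C2 (1.16).

The path goes on beyond the point at 98% of that stretch: the energy there is still 15.7 kcal/mol above the minimum at the product end of the path. For the step the calculation has a -104.9 kcal/mol reaction energy at B3LYP-D3(BJ)/def2-SVP in the gas phase, in electronic energy, between the minima at the two ends of the path.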